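`C=[CH:5][CH:4](C)[C:6](N)=[O:2]`

Next to the reacting atoms of this amide sit three groups as drawn, a methyl group on C4, an amino group on C6 and a terminal methylene on C5, in the reaction `C=[CH:5][CH:4](C)[C:6](N)=[O:2]>>C=[CH:5][O:2]/[C:6](N)=[CH:4]\C`. A class here gathers steps in which the same bonds change; in this step a carbon-oxygen bond forms, a carbon-carbon bond breaks, a carbon-carbon single bond becomes a double bond and a carbon-oxygen double bond becomes a single bond; its fellow members are steps that start from one molecule, from two public data sets, recomputed here. The class takes in which changing bonds share an atom and leaves out all else in a structure; in size the members go up to 10 non-hydrogen atoms.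

The reactant is an open-chain primary amide with a branch right beside its carbonyl carbon. C6 holds the amino group and a double bond to O2. Its neighbour C4 is a saturated carbon with one hydrogen and the methyl group, and it also holds C5, the inner carbon of a vinyl group. C4-C5 breaks, and C5-O2 forms in the same step. C4-C6 rises to a double bond, and C6-O2 drops to a single bond. At the saddle point C4, C5, O2 and C6 form a ring of four atoms. In the product, also an open chain, O2 stands between two carbons and bears the vinyl group on its C5 side. C4 is now one end of the new double bond, with its hydrogen and the methyl group; C6 is the other end, with the amino group and O2, drawn with O2 and the methyl group on the same side.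

In this class one molecule passes through the saddle point; its barriers here are measured from the minimum at the reactant end of the path, at B3LYP-D3(BJ)/def2-SVP, gas phase, on that level's own geometries and harmonic frequencies. Zero-point energy is what a molecule's vibrations keep at absolute zero; a barrier takes in its change from starting point to saddle point. In electronic energy the barrier is 82.3 kcal/mol, with zero-point energy 80.0 kcal/mol: this step's correction comes to -2.3 kcal/mol. In the 244 steps counted for this class the median correction is -2.4 kcal/mol, four in five from -3.3 kcal/mol to -1.3 kcal/mol; this step's correction lies inside that range. For a further step of the class: its electronic barrier less 2.4 kcal/mol, margin 1.1 kcal/mol: enough in at least four of five counted steps. 82.3 kcal/mol less 2.4 kcal/mol leaves 79.9 kcal/mol; computed: 80.0 kcal/mol; the gap, 0.1 kcal/mol, lies inside the margin.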